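`c1cncc(/[CH:9]=[CH:4]\[CH:8]=[CH:5]/[CH:7]=[CH2:3])c1`

At the reactant end of the path the molecule is an open chain of six carbon atoms, C9, C4, C8, C5, C7 and C3 in that sequence, with a pyridine ring attached to C9. The step is drawn as `c1cncc(/[CH:9]=[CH:4]\[CH:8]=[CH:5]/[CH:7]=[CH2:3])c1>>c1cncc([C@H:9]2[CH2:3][CH:7]=[CH:5][CH:8]=[CH:4]2)c1`. The step drawn here, read from left to right, is a 6 pi electrocyclic ring closure.

Three double bonds alternate with two single bonds along the chain: C4-C9, C5-C8 and C3-C7 are the double ones, C8-C4 and C7-C5 the single ones. C3 is a terminal methylene and C9 carries one hydrogen. The drawing fixes what must change. One bond forms, C3-C9, and it joins the two ends of the chain. C4-C9, C5-C8 and C3-C7 each drops to a single bond, while C8-C4 and C7-C5 each rises to a double bond. The new ring in the product has six members, all of them carbon. In that ring C3 is a methylene joined to C7 and C9, and C9 bears one hydrogen and the pyridine ring. C5-C8 links the two ring double bonds. The drawing shows no bond of the pyridine ring changing.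

The drawing settles the connectivity and says nothing of the energy. What remains open is the height of the path and the place on it of the transition state. What follows is electronic energy at B3LYP-D3(BJ)/def2-SVP in the gas phase, with each barrier counted from the minimum at the reactant end of the path, wherever nothing else is named. Charges are IAO charges and bond orders are Wiberg bond orders in the IAO basis. The path has a single stage.

The atoms to look at along the path are C3 and C9, the two chain ends that the new bond joins. 24% of the way along the stretch of the path in which the bonds change, the electronic energy at B3LYP-D3(BJ)/def2-SVP in the gas phase lies 21.4 kcal/mol above the minimum at the reactant end of the path; C3-C9 measures 2.48 Å (bond order 0.21).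

Where does the transition state lie? The transition state comes at 40% of the stretch of the path in which the bonds change.

How far has the new bond C3-C9 come there? At the transition state the forming bond stands at 38% of its change in bond order; under 40% counts as early and over 60% as late, so it is early; the per cent of the stretch measures something else, the place on the way.

How high is the barrier? The calculation gives a 23.7 kcal/mol barrier at B3LYP-D3(BJ)/def2-SVP in the gas phase, in electronic energy, above the minimum at the reactant end of the path, beside a 25.8 kcal/mol barrier at ωB97M-V/def2-TZVP//B3LYP-D3(BJ)/def2-SVP in the gas phase, in electronic energy, above the minimum at the reactant end of the path.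

Where on the way does C3-C9 reach the middle of its change? C3-C9 has made half of its change by 48% of the stretch of the path in which the bonds change.

Once more the pair to look at is C3 and C9. 96% of the way along the stretch of the path in which the bonds change, the electronic energy at B3LYP-D3(BJ)/def2-SVP in the gas phase lies 5.8 kcal/mol below the minimum at the reactant end of the path; C3-C9 measures 1.73 Å (bond order 0.92). From the point at 96% of that stretch the energy has 14.5 kcal/mol yet to fall to the minimum at the product end of the path. The calculation finds a reaction energy of -20.3 kcal/mol at B3LYP-D3(BJ)/def2-SVP in the gas phase, in electronic energy, between the minima at the two ends of the path.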